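The methyl member: `C/[CH:9]=[N+:7](/C)[O-:6].C[C:5]#[CH:2]>>C[C@H:9]1[N:7](C)[O:6][C:5](C)=[CH:2]1`. The 4-fluorophenyl member: `C/[N+:7]([O-:6])=[CH:9]/c1ccc(F)cc1.C[C:5]#[CH:2]>>C[N:7]1[O:6][C:5](C)=[CH:2][C@H:9]1c1ccc(F)cc1`. As drawn, from left to right, either reaction is a 1,3-dipolar cycloaddition of a nitrone to an alkyne.

One change separates the two structures: the group on C9 of the nitrone is a methyl group in the methyl member and a 4-fluorophenyl group in the 4-fluorophenyl member. Note to self: that group sits directly on a reacting atom, C9 itself. Everything else is shared. In each nitrone, C9 carries one hydrogen and is double-bonded to N7; N7 has a methyl group and a formal positive charge, and it is bonded to O6, which has the formal negative charge. The partner in both members is propyne: C2 is the terminal carbon with its hydrogen, and C5 is the internal carbon with a methyl group. Two bonds form, C9-C2 and O6-C5, and none is drawn as breaking. C9-N7 drops to a single bond, and C2-C5 drops to a double bond. Each product is a neutral five-membered ring made of C9, N7, O6, C5 and C2, with the methyl groups still on N7 and C5. C9 is drawn there as a stereocentre, holding the varied group and a hydrogen.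

The geometries come from B3LYP-D3(BJ)/def2-SVP for both levels; either member's barrier starts from the separated molecules; all barriers here are electronic energies in the gas phase; two barriers that lie 1.0 kcal/mol or less apart count as too close to call. At B3LYP-D3(BJ)/def2-SVP one finds a barrier of 9.9 kcal/mol for the methyl member and of 12.0 kcal/mol for the 4-fluorophenyl member, a gap of 2.1 kcal/mol with the methyl member as the lower. At B3LYP-D3(BJ)/def2-TZVP the barrier is 14.6 kcal/mol for the methyl member and 16.7 kcal/mol for the 4-fluorophenyl member; between the two lies a gap of 2.1 kcal/mol, the methyl member being the lower. With the change of level the methyl member's barrier moves by +4.7 kcal/mol and the 4-fluorophenyl member's by +4.7 kcal/mol: taken as the 4-fluorophenyl member's barrier less the methyl member's, the gap is +2.1 kcal/mol before the change and after, the same to the tenth. Over 266 counted pairs, made of 274 reactions of this class, by size, the median move is 4.9 kcal/mol for a barrier and 0.4 kcal/mol for a gap, and eight gaps of ten move by 0.8 kcal/mol or less; 183 of the pairs have a gap that is called at B3LYP-D3(BJ)/def2-SVP: at B3LYP-D3(BJ)/def2-TZVP the order is kept in 165 of these, turned round in none and too close to call in 18; this pair is one of those counted. With a further pair of the class in view, the gap at B3LYP-D3(BJ)/def2-TZVP is estimated as the gap at B3LYP-D3(BJ)/def2-SVP, plus or minus 0.8 kcal/mol in eight cases of ten; against a gap's 0.4 kcal/mol, a barrier's own median move is 4.9 kcal/mol: twice as much or more; the 0.8 kcal/mol comes from the spread of the gaps' moves and says nothing of the error of either level. This pair's own move of the gap, 0.0 kcal/mol, lies within the 0.8 kcal/mol that covers eight cases of ten; the methyl member has the lower barrier at B3LYP-D3(BJ)/def2-SVP and at B3LYP-D3(BJ)/def2-TZVP alike: the order holds.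

How often such an estimate holds was counted on some computed cases of the class; for further cases it may hold less often.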